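Bonds to make and break, labels from `C[Si](C)(C)[C@H:9]1[CH:4]=[CH:2][O:6]1>>C[Si](C)(C)/[CH:9]=[CH:4]\[CH:2]=[O:6]`: O6-C9 breaks, and the other three changes, O6-C2, C4-C9 and C2-C4, are shifts of order between atoms already bonded.

The step drawn here, read from left to right, is a four-electron ring opening of a 2H-oxete.

Start with the reactant, `C[Si](C)(C)[C@H:9]1[CH:4]=[CH:2][O:6]1`. It is a four-membered ring of C9, C4, C2 and O6: three carbons and one oxygen. O6 is the ring oxygen, bonded to C2 and to C9. C2 and C4 carry the ring's one double bond, and each of them bears one hydrogen beyond its ring neighbours. C9 is the saturated ring carbon. It bears one hydrogen and a trimethylsilyl group, joined through silicon, so four different things sit on it and the drawing marks it as a stereocentre. That silyl group is the one substituent on the ring. The three methyl groups on silicon and the carbon-silicon bond to C9 are the same on both sides of the arrow.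

Now the changes by label. O6-C9 breaks, which opens the ring, and C9, C4, C2 and O6 stay connected as a chain through the three remaining ring bonds. O6-C2 rises to a double bond. C4-C9 rises to a double bond. C2-C4 drops to a single bond. No hydrogen moves.

What is new in the product, `C[Si](C)(C)/[CH:9]=[CH:4]\[CH:2]=[O:6]`: an open chain with an aldehyde at one end, C2 being the carbonyl carbon, and a carbon-carbon double bond at C4-C9, drawn with silicon and C2 on the same side. C9 is a stereocentre no longer.

The geometries come from B3LYP-D3(BJ)/def2-SVP; the barriers, electronic energies in the gas phase, count from the reactant at its lowest located minimum.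

-1.0 kcal/mol: by so much this step's barrier moves from B3LYP/def2-SVP, 24.8 kcal/mol, to B3LYP-D3(BJ)/def2-SVP, 23.8 kcal/mol.

Over 206 steps of the class, computed alike, that change has a median of -0.5 kcal/mol; its middle eight tenths run from -0.9 kcal/mol to 0.0 kcal/mol: this step lies under the lower end of that span.

Between B3LYP/def2-SVP and B3LYP-D3(BJ)/def2-SVP the class's median move is small, -0.5 kcal/mol: on a next step of this class computed alike it is the allowance that counts: 0.5 kcal/mol around the barrier at B3LYP/def2-SVP with the median added, as in eight of ten or more of these steps.

This step's own sum, 24.3 kcal/mol, misses its barrier at B3LYP-D3(BJ)/def2-SVP by 0.5 kcal/mol: within the allowance.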